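Notes on the nitrogen swap. The forecaster could see the structures, the bonds that change, the level and the medium, and it could see no number from the calculation. Drawn out, the step is `C=[C:1](C)[N:3](C)C.N#[C:7][NH2:4]>>C[N:3](C)[C:7]#N.C=[C:1](C)[NH2:4]`. Partner A is `N#[C:7][NH2:4]`, which bears N4 and C7, and partner B is `C=[C:1](C)[N:3](C)C`, which bears C1 and N3. Reading the drawing: N3 carries two methyl groups and sits on C1, which also bears a methyl group and a methylene end. C7 is the carbon of the cyano group and carries the amino nitrogen N4. The bonds N3-C7 and C1-N4 form, and the bonds N4-C7 and N3-C1 break. At the transition state the reacting atoms form a ring of four atoms, in the sequence C1, N3, C7, N4. In effect the two partners trade their nitrogen groups.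

The forecaster reasoned that a concerted exchange of four centers would be intrinsically expensive. It expected C7 to be electrophilic enough to accept N3, a good nucleophile. It thought N4 would have to leave an sp carbon while still conjugated with the nitrile. It also thought N4 would have to add to an enamine carbon reluctant to accept a nucleophile. The forecaster judged that neither half would be favorable in isolation, so the barrier should stand above those of typical bimolecular additions. For the geometry, the forecaster expected N3-C7 to be still long because attack would start from an encounter complex. It expected N4-C7 to start short, with partial double-bond character, and to stretch noticeably without being severed. The forecaster concluded that the transition state should sit midway between the two ends.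

Now the calculation. Barriers are counted from the complex of the two partners; unless something else is named they are given in electronic energy, in the gas phase, at M06-2X/def2-TZVP//B3LYP-D3(BJ)/def2-SVP. Start with the overall balance: the exchange comes out at a reaction energy of -0.2 kcal/mol in electronic energy between the minima at the two ends of the path at M06-2X/def2-TZVP//B3LYP-D3(BJ)/def2-SVP in the gas phase. The climb to the saddle point, which has a single imaginary frequency of 665i cm-1, is an 85.6 kcal/mol barrier in electronic energy above the complex of the two partners at M06-2X/def2-TZVP//B3LYP-D3(BJ)/def2-SVP in the gas phase. The blind forecast of 58.0 kcal/mol for the barrier in electronic energy above the complex of the two partners at M06-2X/def2-TZVP//B3LYP-D3(BJ)/def2-SVP in the gas phase lies 27.6 kcal/mol under the calculated value.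

On to the ring itself. The optimised structure has N3-C7 at 1.56 Å at the transition state. The forecast of 1.95 Å for N3-C7 is 0.39 Å longer than the calculated value. That bond ends up as N3-C7 at 1.33 Å at the product end of the path. At the same carbon, the breaking bond starts as N4-C7 at 1.33 Å at the reactant end of the path and stands as N4-C7 at 1.54 Å at the transition state. The forecast of 1.65 Å for N4-C7 is 0.11 Å longer than the calculated value and counts as a hit.

Around C1 the saddle point has C1-N4 at 1.75 Å and N3-C1 at 1.77 Å. The end points of these two bonds are N3-C1 at 1.38 Å at the reactant end of the path and C1-N4 at 1.39 Å at the product end of the path. In the imaginary mode, C1-N4 makes up 47% of the stretching of the four forming and breaking bonds in the imaginary mode, and N3-C1 makes up 33% of the stretching of the four forming and breaking bonds in the imaginary mode. For the two partners' frontier orbitals, the gap from the HOMO of partner A to the LUMO of partner B at B3LYP-D3(BJ)/def2-SVP, 8.5 eV, is larger than the gap from the HOMO of partner B to the LUMO of partner A at B3LYP-D3(BJ)/def2-SVP, 5.7 eV.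

How far has each bond come? Bond orders are Wiberg bond orders in the IAO basis and charges are IAO charges, at B3LYP-D3(BJ)/def2-SVP. Across the ring, partner B has given up 0.15 e of charge at the transition state, and partner A has taken up 0.15 e of charge at the transition state. The two forming bonds show N3-C7 with a bond order of 0.74 at the transition state and C1-N4 with a bond order of 0.60. The two breaking bonds show N4-C7 with a bond order of 0.77 and N3-C1 with a bond order of 0.61. Around C1, along the path C1-N4 and N3-C1 change together. Over the whole ring, the four forming and breaking bonds have made 50% of their change in bond order on average at the transition state, and the structure has a synchronicity of 0.92 at the transition state. The blind forecast that the transition state would be central holds: the saddle point is central.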